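Bonds to make and break in `C/[CH:4]=[CH:3]/[CH2:2][SiH2:8]c1ccccc1F>>C[C@H:4]([CH:3]=[CH2:2])[SiH2:8]c1ccccc1F`: Si8-C4 is the new one, Si8-C2 the one lost. The step drawn here, read from left to right, is a 1,3-silyl shift of an allylsilane.

The reactant has a three-carbon chain attached to silicon through C2, a methylene carbon. C2 is bonded to C3, and C3 is double-bonded to C4. C3 bears one hydrogen; C4 bears one hydrogen and a methyl group. As drawn, the methyl group and C2 stand trans across the C3-C4 double bond. Si8 bears two hydrogens and a benzene ring, and it keeps all three through the step. That ring carries a fluorine on the carbon ortho to the one bonded to silicon. The ring, the fluorine and the methyl group are all spectators in the drawn change; the reacting atoms are Si8, C2, C3 and C4. Reactant and product are isomers: a single molecule on each side, with the same atoms.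

The carbon chain has to change its bonding along with silicon. C2-C3 rises to a double bond. C3-C4 drops to a single bond.

New in the product are the Si8-C4 bond and a terminal vinyl group, made of C3 and C2, with C2 as its methylene end and no silicon on it. C4 now bears silicon, the methyl group, one hydrogen and C3. Those are four different substituents, so C4 is a stereocentre, and the product is drawn with one defined configuration there.

Counted from the reactant at its lowest located minimum; in this class one molecule passes through the saddle point; all at B3LYP-D3(BJ)/def2-SVP in the gas phase, the geometries and harmonic frequencies too. Zero-point energy is what a molecule's vibrations keep at absolute zero; a barrier takes in its change from starting point to saddle point. This reaction's barrier: 52.3 kcal/mol in electronic energy, 51.1 kcal/mol with zero-point energy; the correction is -1.2 kcal/mol. Over 145 counted reactions of the class: a median of -1.1 kcal/mol, -1.3 kcal/mol to -0.9 kcal/mol for four in five. A margin of 0.2 kcal/mol around the electronic barrier less 1.1 kcal/mol took in at least four in five of these reactions: keep it for a further reaction. 52.3 kcal/mol less 1.1 kcal/mol leaves 51.2 kcal/mol; computed: 51.1 kcal/mol; the gap, 0.1 kcal/mol, lies inside the margin.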